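The reactant `C[C:6]1=[C:9](F)[N:2](C)[C:5](=[O:8])[C:3]1=O` is a five-membered ring that carries two neighbouring carbonyl groups. C5 is bonded to N2 and C3 and bears O8. N2 carries a methyl group and is also bonded to C9, which bears the fluorine. C3 bears the ketone oxygen and sits next to C6, which carries the second methyl group. C6 and C9 are joined by the ring's double bond.

The reaction as drawn is `C[C:6]1=[C:9](F)[N:2](C)[C:5](=[O:8])[C:3]1=O>>C[C:6](/[C:9](F)=[N:2]/C)=[C:3]=O.[C-:5]#[O+:8]`. As drawn, from left to right, this step is a loss of carbon monoxide from a pyrrole-2,3-dione to an imidoylketene. The bonds that break are N2-C5 and C5-C3, and C5 leaves with O8 as carbon monoxide, with C5-O8 rising to a triple bond. Among the remaining atoms, N2-C9 rises to a double bond, C3-C6 rises to a double bond and C6-C9 drops to a single bond.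

The forecaster reasoned that a bond between two carbonyl carbons should be weak, while the amide bond would be strengthened by donation from the nitrogen lone pair. The forecaster expected C5-C3 to break ahead of N2-C5, and it reasoned that N2-C5 would lengthen only once C5-C3 had essentially broken. It expected a path in two stages through one transition state. The saddle point should be late because the product-like geometry would be largely developed there. The forecaster reasoned that the barrier would come from breaking two sigma bonds, and it argued that the new pi bonds would repay only some of that cost.

Energies are given in electronic energy at B3LYP-D3(BJ)/def2-SVP in the gas phase, unless something else is named, and a barrier is counted from the minimum at the reactant end of the path. In the same way, bond orders are Wiberg bond orders in the IAO basis.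

Where does the transition state lie? The transition state lies at 56% of the stretch of the path in which the bonds change. The blind forecast that the transition state would be late holds: judged by how far the bond changes have come, the transition state is late. Around C5, at 56% of the stretch of the path in which the bonds change the electronic energy at B3LYP-D3(BJ)/def2-SVP in the gas phase is 40.6 kcal/mol above the minimum at the reactant end of the path, with N2-C5 at 2.14 Å (bond order 0.28), C5-C3 at 2.17 Å (0.30).

How high is the climb? The calculation gives a barrier of 40.6 kcal/mol in electronic energy above the minimum at the reactant end of the path at B3LYP-D3(BJ)/def2-SVP in the gas phase. Beside it stands a barrier of 38.7 kcal/mol in electronic energy above the minimum at the reactant end of the path at ωB97M-V/def2-TZVP//B3LYP-D3(BJ)/def2-SVP in the gas phase. The blind forecast of 37.0 kcal/mol for the barrier in electronic energy above the minimum at the reactant end of the path at B3LYP-D3(BJ)/def2-SVP in the gas phase lies 3.6 kcal/mol under the calculated value.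

Do the two bonds to C5 change in one movement or in turn? The blind forecast that C5-C3 would change before N2-C5 along the path stays open: the calculation does not settle it. For the shape of the path, the forecast that the path would run in two stages does not hold: the path has a single stage.

Then, for N2 and C3 as neighbours of C5, at 98% of the stretch of the path in which the bonds change the electronic energy at B3LYP-D3(BJ)/def2-SVP in the gas phase is 36.2 kcal/mol above the minimum at the reactant end of the path, with N2-C5 at 2.53 Å (bond order 0.10), C5-C3 at 2.72 Å (0.04). The point at 98% of that stretch is not the path's end: its energy stands 5.4 kcal/mol above the minimum at the product end of the path. The step has a reaction energy in electronic energy between the minima at the two ends of the path at B3LYP-D3(BJ)/def2-SVP in the gas phase that comes to 30.8 kcal/mol. B3LYP-D3(BJ)/def2-SVP puts this step's reaction energy too high: on the same geometries ωB97M-V/def2-TZVP gives +22.5 kcal/mol.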